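A student asks: when the group on the aldehyde changes in this ring closure, how high is the barrier for each member, and what else changes from member to member?

Let us start with the drawing, and take the 3-furyl member as our example: `CS(=O)(=O)[C:4]([CH:7]=[CH2:3])=[CH2:5].c1cc(C[CH:1]=[O:6])co1>>CS(=O)(=O)[C:4]1=[CH:7][CH2:3][O:6][C@@H:1](Cc2ccoc2)[CH2:5]1`. On one side stands the diene `[CH2:3]=[CH:7][C:4](=[CH2:5])S(C)(=O)=O`. Its C4 carries a methylsulfonyl group. C4 also bears C5, a methylene end, and C7, which leads on to C3, the other methylene end. The methylsulfonyl group therefore sits on an inner atom of the diene, right next to the reacting atom C5. On the other side stands the aldehyde `[O:6]=[CH:1]Cc1ccoc1`. C1 is its aldehyde carbon, O6 is its oxygen, and C1 also carries a methylene group that leads to the furyl ring.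

Now look at what must happen to these atoms. Two bonds form, C5-C1 and C3-O6. At the transition state the reacting atoms form a ring of six atoms: C1, C5, C4, C7, C3 and O6. Going from the two reactants to the drawn product, C1-O6 drops to a single bond, C5-C4 drops to a single bond, C7-C3 drops to a single bond, and C4-C7 rises to a double bond. The methylsulfonyl group ends up on C4, one of the two carbons of the double bond in the new ring. All of this is shared by the four members.

What differs? The diene stays the same throughout, and only the aldehyde changes. Besides the one above, the series uses `[O:6]=[CH:1]CC(F)F` in the difluoromethyl member, `[O:6]=[CH:1]CF` in the fluoro member and `[O:6]=[CH:1]Cc1ccco1` in the 2-furyl member. In each of them C1 carries a methylene group, and the variation sits on that methylene, one atom away from the reacting atom C1. The members fall into two pairs. The 3-furyl and 2-furyl members have a furyl ring bound to the methylene through a ring carbon. In the 2-furyl member that carbon stands next to the ring oxygen, and in the 3-furyl member one ring atom lies between them. The difluoromethyl and fluoro members carry fluorine instead. In the difluoromethyl member the methylene is bound to a carbon with two fluorine atoms, and in the fluoro member one fluorine atom sits on the methylene itself. The atom bound to the methylene is carbon in three members and fluorine in the fluoro member.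

How high, then, are the barriers? For the energies that come next, unless something else is named, barriers are counted from the separated molecules and given in electronic energy, in the gas phase, at ωB97M-V/def2-TZVP//B3LYP-D3(BJ)/def2-SVP. Begin with one member from each pair: the barrier in electronic energy above the separated molecules at ωB97M-V/def2-TZVP//B3LYP-D3(BJ)/def2-SVP in the gas phase for the 3-furyl member, 22.6 kcal/mol, and that for the difluoromethyl member, 22.2 kcal/mol, are about the same. The other two members make the second comparison, and here the barrier in electronic energy above the separated molecules at ωB97M-V/def2-TZVP//B3LYP-D3(BJ)/def2-SVP in the gas phase for the fluoro member, 23.4 kcal/mol, is higher than that for the 2-furyl member, 21.8 kcal/mol. The four barriers cover a range of 1.6 kcal/mol between the lowest and the highest value of the barrier in electronic energy above the separated molecules at ωB97M-V/def2-TZVP//B3LYP-D3(BJ)/def2-SVP in the gas phase in the series.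

Which other quantity changes from member to member along with these barriers? Let us take one quantity at a time, beginning with the reaction energy. The furyl pair comes out with a reaction energy for the 3-furyl member of -32.1 kcal/mol in electronic energy between the separate, relaxed molecules of the two sides at ωB97M-V/def2-TZVP//B3LYP-D3(BJ)/def2-SVP in the gas phase, and with a reaction energy for the 2-furyl member of -32.8 kcal/mol in electronic energy between the separate, relaxed molecules of the two sides at ωB97M-V/def2-TZVP//B3LYP-D3(BJ)/def2-SVP in the gas phase. For the fluorine pair the calculation has a reaction energy for the difluoromethyl member of -33.9 kcal/mol in electronic energy between the separate, relaxed molecules of the two sides at ωB97M-V/def2-TZVP//B3LYP-D3(BJ)/def2-SVP in the gas phase, and a reaction energy for the fluoro member of -33.4 kcal/mol in electronic energy between the separate, relaxed molecules of the two sides at ωB97M-V/def2-TZVP//B3LYP-D3(BJ)/def2-SVP in the gas phase.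

Next, go to the saddle point itself and measure the two new bonds. How long is C5-C1 there? In rising order of the length of C5-C1 at the transition state: the fluoro member, 2.02 Å; the 2-furyl member, 2.10 Å, and the 3-furyl member, 2.10 Å, and the difluoromethyl member, 2.10 Å, about the same. And how long is C3-O6? In rising order of the length of C3-O6 at the transition state: the 2-furyl member, 1.94 Å, and the 3-furyl member, 1.94 Å, and the difluoromethyl member, 1.95 Å, about the same; the fluoro member, 2.07 Å.

The next measure is the change in bond order, and charges are IAO charges and bond orders are Wiberg bond orders in the IAO basis, at B3LYP-D3(BJ)/def2-SVP. How far has C5-C1 come? C5-C1 has made 47% of its change in bond order at the transition state of the fluoro member, and C5-C1 has made 44% of its change in bond order at the transition state of the 2-furyl member. For the two remaining members, C5-C1 has made 44% of its change in bond order at the transition state of the 3-furyl member, and C5-C1 has made 44% of its change in bond order at the transition state of the difluoromethyl member. And how far has C3-O6 come? In rising order of the share of its change in bond order that C3-O6 has made at the transition state: the fluoro member, 34%; the 2-furyl member, 42%, and the 3-furyl member, 42%, and the difluoromethyl member, 42%, about the same. At the transition state of the 3-furyl member, C5-C1 and C3-O6 are about equally far along, and at the transition state of the difluoromethyl member, C5-C1 and C3-O6 are about equally far along. Where does the saddle point stand on the path as a whole? In the calculation, the transition state is central in all four members.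

Now the charges at the transition state, atom by atom, beginning on the diene. The optimised structures have C5 with a charge of -0.30 e at the transition state of the 3-furyl member and C5 with a charge of -0.30 e at the transition state of the difluoromethyl member. Beside these stand C5 with a charge of -0.28 e at the transition state of the fluoro member and C5 with a charge of -0.30 e at the transition state of the 2-furyl member. Its new partner on the aldehyde appears as C1 with a charge of 0.18 e at the transition state of the 3-furyl member and C1 with a charge of 0.18 e at the transition state of the difluoromethyl member. The other two members give C1 with a charge of 0.16 e at the transition state of the fluoro member and C1 with a charge of 0.18 e at the transition state of the 2-furyl member. The aldehyde oxygen comes out as O6 with a charge of -0.42 e at the transition state of the 3-furyl member and O6 with a charge of -0.41 e at the transition state of the difluoromethyl member. Beside these come O6 with a charge of -0.43 e at the transition state of the fluoro member and O6 with a charge of -0.41 e at the transition state of the 2-furyl member.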